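Bonds to make and break, read off the labels: `CC(C)[C@:2]1(C)[CH:7]=[CH:8][S:1]1>>CC(C)/[C:2](C)=[CH:7]/[CH:8]=[S:1]`. The step drawn here, read from left to right, is a four-electron ring opening of a 2H-thiete. S1-C2 is the one bond that breaks, and no new pair of atoms gets bonded. The reactant is a four-membered ring of S1, C2, C7 and C8, with a double bond between C7 and C8. C2 is the saturated ring carbon: it carries a methyl group and an isopropyl group besides S1 and C7, and it is a stereocentre as drawn. C7 and C8 each carry one hydrogen. The product is an open chain, a thioaldehyde with C8 as its thiocarbonyl carbon. C7-C8 drops to a single bond, while C2-C7 and S1-C8 each rise to a double bond. The drawn alkene has the isopropyl group on C2 trans to C8 across C2-C7. As its zero a barrier has the reactant at its lowest located minimum; one level serves throughout, B3LYP-D3(BJ)/def2-SVP, and the energies are electronic; no structure was relaxed in a solvent model: each such model acts on the gas-phase geometries as they are. For this step a barrier of 23.3 kcal/mol in the gas phase stands beside one of 22.1 kcal/mol in a conductor-like polarizable continuum model of toluene, a shift of -1.2 kcal/mol with the change of medium. Taking the 106 counted steps of the class together, the same change of medium shifts the barrier by -0.6 kcal/mol in the median, and by -1.1 kcal/mol to -0.1 kcal/mol in eight of ten; this step belongs to those counted and lies below that span. Where a further step of this class comes in, the barrier in the gas phase less 0.6 kcal/mol serves as the estimate of the one in the conductor-like model of toluene; the margin on that is 0.5 kcal/mol (so far does the span reach from its median); the margin tells how well the one medium's barrier can stand in for the other's, nothing on the continuum model's accuracy; more than half of the median shift is margin here (0.5 kcal/mol of 0.6 kcal/mol): the direction carries to a further step, the size much less so. This step's barrier by the rule is 23.3 kcal/mol less 0.6 kcal/mol, which is 22.7 kcal/mol, beside 22.1 kcal/mol computed in the conductor-like model of toluene, a distance of 0.6 kcal/mol, outside the margin; the barrier in the gas phase, left as it is, lies 1.2 kcal/mol from the value computed in the conductor-like model of toluene.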